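`O=c1o[cH:2][cH:1][cH:7][cH:8]1.Cl[CH:6]=[CH2:4]>>O=C1O[C@H:2]2[CH:1]=[CH:7][C@@H:8]1[C@H:6](Cl)[CH2:4]2`

`O=c1o[cH:2][cH:1][cH:7][cH:8]1.Cc1ccc([CH:6]=[CH2:4])cc1>>Cc1ccc([C@H:6]2[C@@H:8]3C(=O)O[C@@H:2]([CH:1]=[CH:7]3)[CH2:4]2)cc1`

Taken from left to right as drawn, each of the two reactions is a Diels-Alder reaction of a 2-pyrone with an alkene.

The chloro member and the 4-methylphenyl member have the same pyrone on the left-hand side, whose ring holds an oxygen atom and a carbonyl carbon. In this ring C2 is bonded to the ring oxygen, C8 is bonded to the carbonyl carbon, and C1 and C7 lie between them. Each left-hand side also holds an alkene, whose C4 is a methylene end and whose C6 carries one hydrogen and the group that varies. Each right-hand side is a single bicyclic molecule, in which a lactone bridge of ring oxygen and carbonyl carbon links C2 and C8. Two bonds are new in both members: C8-C6 forms and C2-C4 forms. A carbocycle of C2, C1, C7, C8, C6 and C4 closes. C1-C2, C8-C7 and C6-C4 each drop to a single bond, and C7-C1 rises to a double bond. The one group that is changed is the substituent on C6: a chlorine atom in the chloro member, a 4-methylphenyl ring in the 4-methylphenyl member. On both sides of each reaction this group sits directly on C6, an atom whose bonds change, and on the right-hand side C6 is bonded to C8 and C4. The methyl group of the 4-methylphenyl ring stands further off, at the ring position opposite the attachment to C6.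

The structures of reactants and products were optimised once, at B3LYP-D3(BJ)/def2-SVP, and both levels use them; the four reaction energies are electronic energies, computed for the gas phase; reaction energies are ranked with their signs, the more negative being the lower, and not ranked at 1.0 kcal/mol or less apart; a reaction energy is, for both members, the difference between the separate, relaxed molecules of the two sides, left-hand side subtracted from right-hand side. At M06-2X/def2-TZVP the reaction energy of the chloro member is -27.8 kcal/mol and that of the 4-methylphenyl member -25.1 kcal/mol, so that the chloro member lies 2.7 kcal/mol lower. The chloro member has a reaction energy of -31.3 kcal/mol at ωB97M-V/def2-TZVP, the 4-methylphenyl member one of -29.1 kcal/mol, so that the chloro member lies 2.2 kcal/mol lower. The 4-methylphenyl member's reaction energy less the chloro member's equals the energy of an exchange on paper, in which the 4-methylphenyl member's reaction runs forwards and the chloro member's backwards. Putting ωB97M-V/def2-TZVP in place of M06-2X/def2-TZVP shifts the chloro member's reaction energy by -3.5 kcal/mol and the 4-methylphenyl member's by -4.0 kcal/mol; the difference was +2.7 kcal/mol and becomes +2.2 kcal/mol: a change of 0.5 kcal/mol. Within the class (168 counted pairs from 123 reactions), by size, reaction energies shift by 3.8 kcal/mol in the median and differences change by 0.3 kcal/mol; eight in ten differences change by no more than 0.5 kcal/mol; of 108 pairs with a lower member at M06-2X/def2-TZVP, that member is still the lower at ωB97M-V/def2-TZVP in 97, the other one in none, and the call is too close in 11; the pairs counted for the class include this pair. For a pair of the class that was not counted, the difference at ωB97M-V/def2-TZVP can be put equal to the one at M06-2X/def2-TZVP, a rule that is off by 0.5 kcal/mol or less eight times out of ten; the lower member stays the lower in 97 of 108 pairs that can be ranked; single reaction energies are shifted at least twice as much, 3.8 kcal/mol against 0.3 kcal/mol in the median; the accuracy of either level is not what these counts test. This pair: a change of 0.5 kcal/mol in the difference, within the 0.5 kcal/mol that covers eight pairs in ten; and the chloro member keeps the lower reaction energy from M06-2X/def2-TZVP to ωB97M-V/def2-TZVP.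

How often such an estimate holds was counted on some computed cases of the class; for further cases it may hold less often.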